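`C#C[C@@:7](C)(O)[C:8]#[N:6]`

Two bonds are at stake in this step. C7-C8 breaks and C7-N6 forms, while the cyano group keeps its own triple bond. The reactant is `C#C[C@@:7](C)(O)[C:8]#[N:6]` and the product is `C#C[C@@:7](C)(O)[N+:6]#[C-:8]`. C7 is a quaternary carbon that bears a methyl group, a hydroxyl group and an ethynyl group beside the migrating unit. In the product the nitrogen is drawn with a positive and the terminal carbon with a negative formal charge.

What should the transition state look like? C7, C8 and N6 are the only reacting atoms, so they close a ring of three atoms. The forecaster, who saw only the structures, expected a bridged arrangement in which C7 would sit side-on over the triple bond and would be held weakly by both ends at once, with both partial bonds long.

How high should the barrier be? The forecaster reasoned that the bridged structure should have the character of an ion pair, with negative charge on the cyanide unit and C7 behaving like a developing cation. The lone pair of the hydroxyl group, conjugation with the ethynyl group and the methyl group were all expected to stabilise that centre. From this the forecaster expected a barrier reduced against that of a simple primary nitrile, yet still large.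

How long should the two partial bonds be? With a stabilised cationic centre, the forecaster expected the cyanide unit to stand further off than in a simple case. Both distances were expected to lie close to each other, the breaking bond slightly longer than the forming one, since the carbon end was taken to be the more polarisable partner.

Where on the path should the saddle point lie? The forecaster expected the product to lie above the reactant, which should push the saddle toward the product side. In a bridged shift, however, the two distances should stay close, and so the guess was a central transition state.

What does the calculation give? At B3LYP-D3(BJ)/def2-SVP in the gas phase, the path runs in one stage, and the saddle point has a single imaginary frequency of 302i cm-1. The geometry there shows C7-N6 at 2.23 Å and C7-C8 at 2.12 Å at the transition state. The guess that the breaking bond would be slightly longer than the forming one did not hold. For reference, the calculation gives a C7-C8 distance of 1.49 Å at the reactant end of the path and a C7-N6 distance of 1.45 Å at the product end of the path.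

How is the charge spread? This level gives C7 carrying an IAO charge of 0.22 e at the reactant end of the path and C8 carrying an IAO charge of 0.11 e. At the saddle point it finds C7 carrying an IAO charge of 0.38 e at the transition state and C8 carrying an IAO charge of -0.20 e.

How much bonding is left? The Wiberg bond order (IAO basis) of C7-N6 at the transition state, 0.23, is smaller than that of C7-C8, 0.33. The bond orders give a mean progress of 45% over the two forming and breaking bonds (by Wiberg bond order) at the transition state.

What does the climb cost? This level gives a barrier of 53.6 kcal/mol in electronic energy above the minimum at the reactant end of the path, along with a reaction energy of 15.4 kcal/mol in electronic energy.

Now the verdicts, guess by guess. On the energy: the forecast of 52.0 kcal/mol for the barrier in electronic energy came out 1.6 kcal/mol too low, which counts as a hit.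

On the forming bond: the blind forecast of 1.95 Å for C7-N6 at the transition state came out 0.28 Å too short.

On the breaking bond: the forecast of 1.98 Å for C7-C8 came out 0.14 Å too short, which counts as a hit.

On the place of the saddle point: the blind forecast that the transition state would be central holds: the transition state is central.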